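`Clc1ccccc1[C:7]1(c2ccccc2Cl)[N:8]=[N:1][CH2:3][S:2]1`

What sits on the reacting atoms as drawn? C7 is a ring carbon that bears two ortho-chlorophenyl groups and is bonded to S2 and N8. C3 is a bare methylene between N1 and S2. The ring of the reactant is five-membered. Drawn in full, the step is `Clc1ccccc1[C:7]1(c2ccccc2Cl)[N:8]=[N:1][CH2:3][S:2]1>>Clc1ccccc1[C-:7](c1ccccc1Cl)[S+:2]=[CH2:3].[N:8]#[N:1]`. As drawn, from left to right, this step is a loss of dinitrogen from a 2,5-dihydro-1,3,4-thiadiazole to a reactive thiocarbonyl ylide, which goes on to a thiirane in the Barton-Kellogg olefination. Which bonds have to change? Two bonds break, C3-N1 and N8-C7. N1-N8 rises to a triple bond, and C3-S2 rises to a double bond. C7 ends with a formal negative charge and S2 with a formal positive one.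

What should such a step cost? The forecaster reasoned that stretching two carbon-nitrogen single bonds at once would be the main expense. It thought the growing triple bond would repay part of that expense. The forecaster argued that the two aryl groups should ease the climb by stabilising the developing carbanion. And where should the step end? The stability of dinitrogen and the stabilised carbanion should pull the energy down. The forecaster argued that creating a charge-separated dipole from two single bonds would pull the other way. It concluded that the balance should be favourable.

Before any energy can be weighed, the yardstick has to be fixed: the level is ωB97M-V/def2-TZVP//B3LYP-D3(BJ)/def2-SVP in the gas phase and the energies are given in electronic energy, unless something else is named; a barrier is counted from the reactant at its lowest located minimum. How high is the saddle point, then? The calculation finds a barrier of 24.8 kcal/mol in electronic energy above the reactant at its lowest located minimum at ωB97M-V/def2-TZVP//B3LYP-D3(BJ)/def2-SVP in the gas phase. The blind forecast of 26.0 kcal/mol for the barrier in electronic energy above the reactant at its lowest located minimum at ωB97M-V/def2-TZVP//B3LYP-D3(BJ)/def2-SVP in the gas phase lies 1.2 kcal/mol over the calculated value and counts as a hit.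

From where else can the count start? The path has its own minimum at the reactant end. That start yields a barrier of 24.9 kcal/mol in electronic energy above the minimum at the reactant end of the path at ωB97M-V/def2-TZVP//B3LYP-D3(BJ)/def2-SVP in the gas phase.

Does the answer depend on the method applied to the structures? Across the methods, on the geometries optimised at B3LYP-D3(BJ)/def2-SVP, the saddle point's and those of the minima on both sides, the barrier in electronic energy above the reactant at its lowest located minimum in the gas phase comes to 19.9 kcal/mol at B3LYP-D3(BJ)/def2-SVP, 20.4 kcal/mol at B3LYP/6-31G(d), 26.2 kcal/mol at M06-2X/6-31G(d), 22.5 kcal/mol at M06-2X/def2-TZVP and 24.8 kcal/mol at ωB97M-V/def2-TZVP. What does each change amount to, taken one at a time? In electronic energy in the gas phase, the change from B3LYP-D3(BJ)/def2-SVP to B3LYP/6-31G(d)//B3LYP-D3(BJ)/def2-SVP moves the barrier, counted from the reactant at its lowest located minimum, by 0.5 kcal/mol, which counts as about the same. Keeping that basis set and changing the functional is the next test: in electronic energy in the gas phase, the change from B3LYP-D3(BJ)/def2-SVP to M06-2X/6-31G(d)//B3LYP-D3(BJ)/def2-SVP raises the barrier, counted from the reactant at its lowest located minimum, by 6.3 kcal/mol. The remaining comparison is this: in electronic energy in the gas phase, the change from B3LYP-D3(BJ)/def2-SVP to M06-2X/def2-TZVP//B3LYP-D3(BJ)/def2-SVP raises the barrier, counted from the reactant at its lowest located minimum, by 2.6 kcal/mol.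

What of a surrounding medium? Going from the gas phase to a conductor-like polarizable continuum model of toluene at B3LYP-D3(BJ)/def2-SVP, in electronic energy, moves the barrier, counted from the reactant at its lowest located minimum, by 0.6 kcal/mol, which counts as about the same. For the second model of toluene, going from the gas phase to the SMD (solvation model based on density) continuum model of toluene at B3LYP-D3(BJ)/def2-SVP, in electronic energy, raises the barrier, counted from the reactant at its lowest located minimum, by 1.3 kcal/mol. For acetonitrile, going from the gas phase to the SMD (solvation model based on density) continuum model of acetonitrile at B3LYP-D3(BJ)/def2-SVP, in electronic energy, raises the barrier, counted from the reactant at its lowest located minimum, by 1.8 kcal/mol.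

Where does the step lead? The path ends with a reaction energy of -4.7 kcal/mol in electronic energy between the minima at the two ends of the path at ωB97M-V/def2-TZVP//B3LYP-D3(BJ)/def2-SVP in the gas phase. The same path also carries a reaction energy of -2.5 kcal/mol in electronic energy between the minima at the two ends of the path at B3LYP-D3(BJ)/def2-SVP in the gas phase. The step also has a reaction energy of -3.8 kcal/mol in electronic energy between the separate, relaxed molecules of the two sides at ωB97M-V/def2-TZVP//B3LYP-D3(BJ)/def2-SVP in the gas phase. The blind forecast of -6.0 kcal/mol for the reaction energy in electronic energy between the separate, relaxed molecules of the two sides at ωB97M-V/def2-TZVP//B3LYP-D3(BJ)/def2-SVP in the gas phase lies 2.2 kcal/mol under the calculated value.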